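`CC/[N:8]=[C:6](\C)[N:1](C(F)F)[C:7](C)=O`

The C7-N8 bond has to form and the C7-N1 bond has to break, as the labelled reaction shows: `CC/[N:8]=[C:6](\C)[N:1](C(F)F)[C:7](C)=O>>CC[N:8](/[C:6](C)=[N:1]/C(F)F)[C:7](C)=O`. The step drawn here, read from left to right, is a 1,3-shift of an acyl group between the two nitrogens of an amidine. In the reactant, N1 carries three substituents: the amidine carbon C6, the carbonyl carbon C7 of an acetyl group, and a difluoromethyl group, whose carbon bears two fluorine atoms and one hydrogen. N8 is an imine nitrogen, double-bonded to C6 and bearing an ethyl group. C6 stands between the two nitrogens and carries a methyl group. C7 bears a methyl group and the carbonyl oxygen. In the step, C7 passes from N1 to N8. The C6-N8 bond drops to a single bond, and the N1-C6 bond rises to a double bond. In the product, N8 carries three substituents: the ethyl group, the acetyl group and C6. N1 has become the imine nitrogen, double-bonded to C6 and bearing the difluoromethyl group as its sole other substituent. One level serves throughout, B3LYP-D3(BJ)/def2-SVP, and the energies are electronic; as its zero a barrier has the reactant at its lowest located minimum; the structures are the gas-phase ones throughout, and a solvent model is laid on them in single-point calculations. This step has a barrier of 26.8 kcal/mol in the gas phase and one of 25.1 kcal/mol in a conductor-like polarizable continuum model of toluene; the shift with the change of medium is -1.7 kcal/mol. Taking the 86 counted steps of the class together, the barrier shifts by a median of -1.1 kcal/mol, in eight of ten steps by -2.0 kcal/mol to -0.4 kcal/mol; this step is one of the counted; it lies within that span. With a further step of the class in view, to get the barrier in the conductor-like model of toluene, take 1.1 kcal/mol off the one in the gas phase, the margin being 0.9 kcal/mol (so far does the span reach from its median); such a margin leaves the continuum model's own error aside; more than half of the median shift is margin here (0.9 kcal/mol of 1.1 kcal/mol): the direction carries to a further step, the size much less so. Worked through for this step, 26.8 kcal/mol less 1.1 kcal/mol equals 25.7 kcal/mol; computed in the conductor-like model of toluene, the barrier is 25.1 kcal/mol; the gap, 0.6 kcal/mol, lies inside the margin; had nothing been taken off, 1.7 kcal/mol would lie between the two.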